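Before any energy is claimed, what do the structures show? `CC(=O)/[CH:9]=[N+:5](/C)[O-:2].COC[C:4](C)=[CH2:1]>>COC[C@:4]1(C)[O:2][N:5](C)[C@@H:9](C(C)=O)[CH2:1]1`

C9 carries one hydrogen and the acetyl group, and it is doubly bonded to N5. N5 carries a methyl group and O2, with a positive formal charge on N5 and a negative one on O2. On the other partner, C1 is a bare methylene end, and C4 bears a methyl group and a methoxymethyl group.

Which bonds have to change? C9-C1 and O2-C4 are the new bonds, and the drawn product has a ring of five atoms: O2, N5, C9, C1 and C4. C9-N5 drops to a single bond, and C1-C4 drops to a single bond.

As drawn, from left to right, this step is a 1,3-dipolar cycloaddition of a nitrone to an alkene.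

Where was the saddle point found? It and the minima on both sides were optimised at B3LYP-D3(BJ)/def2-SVP, in gas phase, and each further level here is a single point on those geometries. At the saddle point the reacting atoms form a ring of five atoms, and the arrangement is exo, with the acetyl carbonyl group s-trans to the reacting C9-N5 double bond. Two questions stay open: how high is the barrier, and how far does its value differ from level to level?

What follows is electronic energy at B3LYP-D3(BJ)/def2-SVP in the gas phase, with each barrier counted from the separated molecules, wherever nothing else is named. The saddle point lies at an 8.1 kcal/mol barrier above the separated molecules, in electronic energy at B3LYP-D3(BJ)/def2-SVP in the gas phase. The step as drawn comes with a reaction energy of -31.1 kcal/mol between the separate, relaxed molecules of the two sides, in electronic energy at B3LYP-D3(BJ)/def2-SVP in the gas phase.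

What does B3LYP/def2-SVP give? On those geometries the calculation returns an 18.3 kcal/mol barrier above the separated molecules, in electronic energy at B3LYP/def2-SVP//B3LYP-D3(BJ)/def2-SVP in the gas phase. For the two sides of the step it returns a reaction energy of -22.8 kcal/mol between the separate, relaxed molecules of the two sides, in electronic energy at B3LYP/def2-SVP//B3LYP-D3(BJ)/def2-SVP in the gas phase. How far is that barrier from the first value? Going from B3LYP-D3(BJ)/def2-SVP to B3LYP/def2-SVP//B3LYP-D3(BJ)/def2-SVP, in electronic energy in the gas phase, raises the barrier, counted from the separated molecules, by 10.2 kcal/mol.

Now a change of basis set: what does B3LYP-D3(BJ)/6-31G(d) give? On the same geometries the answer is a 7.9 kcal/mol barrier above the separated molecules, in electronic energy at B3LYP-D3(BJ)/6-31G(d)//B3LYP-D3(BJ)/def2-SVP in the gas phase. The two sides of the step stand at a reaction energy of -31.4 kcal/mol between the separate, relaxed molecules of the two sides, in electronic energy at B3LYP-D3(BJ)/6-31G(d)//B3LYP-D3(BJ)/def2-SVP in the gas phase. And the distance from the first value? Going from B3LYP-D3(BJ)/def2-SVP to B3LYP-D3(BJ)/6-31G(d)//B3LYP-D3(BJ)/def2-SVP, in electronic energy in the gas phase, moves the barrier, counted from the separated molecules, by 0.2 kcal/mol: the two values count as about the same.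

One level remains to be asked, ωB97X-D/6-311+G(d,p). On those geometries the computed value is a 12.4 kcal/mol barrier above the separated molecules, in electronic energy at ωB97X-D/6-311+G(d,p)//B3LYP-D3(BJ)/def2-SVP in the gas phase. The two sides of the step stand at a reaction energy of -33.7 kcal/mol between the separate, relaxed molecules of the two sides, in electronic energy at ωB97X-D/6-311+G(d,p)//B3LYP-D3(BJ)/def2-SVP in the gas phase. What separates this barrier from the first value? Going from B3LYP-D3(BJ)/def2-SVP to ωB97X-D/6-311+G(d,p)//B3LYP-D3(BJ)/def2-SVP, in electronic energy in the gas phase, raises the barrier, counted from the separated molecules, by 4.3 kcal/mol.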